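Student: In this acyl shift from carbon to nitrogen, where on the path does each bond let go or take hold, and how high is the climb?

Tutor: Start with what is drawn. The reactant is `[H]/[N:7]=[CH:4]\[C:1](C)(C)[C:5](C)=O`. C1 is a quaternary carbon: it carries two methyl groups, the imine carbon C4 and the acetyl carbon C5. C5 bears a methyl group and the carbonyl oxygen. C4 has one hydrogen and is doubly bonded to N7, and N7 carries a hydrogen of its own. The product is `C[C:5](=O)[NH:7][CH:4]=[C:1](C)C`. Comparing the two drawings, N7-C5 forms and C5-C1 breaks. C1-C4 rises to a double bond, and N7-C4 drops to a single bond. The acetyl group thus moves from C1 to N7, and the reacting atoms C1, C4, N7 and C5 form a ring of four atoms at the transition state.

What would one say from the drawings alone? A forecaster who saw no number pictured the nitrogen lone pair attacking the carbonyl carbon. It reasoned that the contact between nitrogen and the acetyl carbon would build up first, and that the bond to the quaternary carbon would release only afterwards. The forecaster concluded that the path would run in two stages through one saddle point, with no intermediate in between. The forecaster thought that a four-membered arrangement should make the barrier costly yet thermally accessible. It reasoned that a markedly favourable amide formation would keep the transition state from being late, so it guessed a central one.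

Now walk the path itself. Two conventions come beforehand. For the energies, what follows is electronic energy at B3LYP-D3(BJ)/def2-SVP in the gas phase wherever nothing else is named, with each barrier counted from the minimum at the reactant end of the path. For the bonds, by bond order is meant the Wiberg bond order in the IAO basis, by charge the IAO charge.

Look at the two sides of C5 on the way up, the old partner C1 and the new partner N7: at 26% of the stretch of the path in which the bonds change the electronic energy at B3LYP-D3(BJ)/def2-SVP in the gas phase is 47.6 kcal/mol above the minimum at the reactant end of the path, with N7-C5 at 2.39 Å (bond order 0.12), C5-C1 at 2.02 Å (0.54).

Where does the top lie? The transition state comes at 47% of the stretch of the path in which the bonds change. On the location of the saddle point, the blind forecast that the transition state would be central holds: judged by how far the bond changes have come, the transition state is central. At that top, C5-C1 is further along than N7-C5 at the transition state.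

Its height comes next. The path's summit corresponds to a barrier in electronic energy above the minimum at the reactant end of the path at B3LYP-D3(BJ)/def2-SVP in the gas phase that comes to 59.3 kcal/mol. A single-point energy on the same geometry yields a barrier in electronic energy above the minimum at the reactant end of the path at ωB97M-V/def2-TZVP//B3LYP-D3(BJ)/def2-SVP in the gas phase that comes to 63.9 kcal/mol. Concerning the height, the blind forecast of 32.0 kcal/mol for the barrier in electronic energy above the minimum at the reactant end of the path at B3LYP-D3(BJ)/def2-SVP in the gas phase lies 27.3 kcal/mol under the calculated value.

Past the summit, look again at the same two distances around C5, now on the product side: at 74% of the stretch of the path in which the bonds change the electronic energy at B3LYP-D3(BJ)/def2-SVP in the gas phase is 38.5 kcal/mol above the minimum at the reactant end of the path, with N7-C5 at 1.65 Å (bond order 0.79), C5-C1 at 2.55 Å (0.06).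

That leaves the question of sequence, which is answered by the place where each bond passes its midpoint. In the calculation, C5-C1 reaches half of its change at 30% of the stretch of the path in which the bonds change, and N7-C5 reaches half of its change at 62% of that stretch. As to which bond moves when, the blind forecast that N7-C5 would change before C5-C1 along the path does not hold: along the path C5-C1 changes before N7-C5. The forecast that the path would run in two stages does not hold: along the path the bonds change in one stage.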